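The one bond that has to be made in `CCC/[C:1]([CH-:7][N+:5]#[C:2]C)=[N:3]\C>>CCC[c:1]1[cH:7][n:5][c:2](C)[n:3]1C` is C2-N3; every other change between the labelled atoms is a change of bond order. As drawn, from left to right, this step is a ring closure of a C-imidoyl nitrile ylide to an imidazole. The reactant is an open chain. Its C1 carries a propyl group and is double-bonded to N3, which carries a methyl group. C1 is also bonded to C7, a carbon with one hydrogen and a formal negative charge. C7 is bonded to N5, which has a formal positive charge and a triple bond to C2, and C2 carries a methyl group. The new bond joins this carbon C2 to the nitrogen N3. The product is a neutral five-membered ring in the sequence C1, C7, N5, C2, N3. In one Kekulé drawing of it, C7-C1 rises to a double bond, C1-N3 drops to a single bond, and C2-N5 is a double bond in place of the triple bond. Each barrier stands above the reactant at its lowest located minimum; every barrier here is an electronic energy at B3LYP-D3(BJ)/def2-SVP; nothing was optimised in a solvent model: the gas-phase geometries are kept, and the energy in such a model is computed on them as they are. For this step a barrier of 2.6 kcal/mol in the gas phase stands beside one of 3.1 kcal/mol in a conductor-like polarizable continuum model of toluene: the change of medium shifts the barrier by +0.5 kcal/mol. In the class as counted, 64 steps, the shift of the barrier has +0.5 kcal/mol as its median and +0.2 kcal/mol to +0.8 kcal/mol as the span of eight in ten; this step, itself counted, lies within that span. With a further step of the class in view, add 0.5 kcal/mol to the value in the gas phase, and the result estimates that step's barrier in the conductor-like model of toluene; the margin on that is 0.3 kcal/mol, the farthest that the span runs from its median; such a margin leaves the continuum model's own error aside; the margin of this class is larger than half of its median shift (0.3 kcal/mol against 0.5 kcal/mol): in eight of ten counted steps the barrier shifts the same way, by +0.2 kcal/mol at one end and +0.8 kcal/mol at the other. Put to this step, the rule gives 2.6 kcal/mol plus 0.5 kcal/mol, or 3.1 kcal/mol: to the tenth the barrier computed in the conductor-like model of toluene; the barrier in the gas phase, left as it is, lies 0.5 kcal/mol from the value computed in the conductor-like model of toluene.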